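Let us begin with what the two paths share. On the board we have the same two molecules for both, `O=[C:4]=[C:2](F)F` and `COC(OC)[C:7]#[C:8]C`. In the first, C2 carries the two fluorines and C4 is the carbonyl carbon, doubly bonded to C2. In the second, C7 and C8 are joined by a triple bond; C7 carries the carbon with the two methoxy groups, and C8 carries the methyl group. Whichever way this pair comes together, two new carbon-carbon bonds form and C2-C4 drops to a single bond. The triple bond C7-C8 ends up drawn as a double bond. The oxygen stays on C4, the fluorines stay on C2, and the methyl group and the two methoxy groups stay where they are. Each product carries a four-membered ring.

Where the paths part is in the pairing of the atoms. C4 can bond to C8, the carbon with the methyl group, while C2 bonds to C7. That is the lighter-group carbon to carbonyl carbon path, `O=[C:4]=[C:2](F)F.COC(OC)[C:7]#[C:8]C>>COC(OC)[C:7]1=[C:8](C)[C:4](=O)[C:2]1(F)F`. Going round its ring we read C7, C8, C4, C2. Or C4 can bond to C7 while C2 bonds to C8. That is the heavier-group carbon to carbonyl carbon path, `O=[C:4]=[C:2](F)F.COC(OC)[C:7]#[C:8]C>>COC(OC)[C:7]1=[C:8](C)[C:2](F)(F)[C:4]1=O`. Going round this ring we read C7, C8, C2, C4. Both products have the same atoms and the same kinds of bond; they differ in which alkene carbon stands beside the carbonyl carbon.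

That leaves us with three open questions. At each transition state, how long are the two forming bonds, and how far has each one come? How high does each barrier stand? And does a gap open between the two paths?

To follow the new bonds we use lengths and bond orders; by bond order is meant the Wiberg bond order in the IAO basis, at B3LYP-D3(BJ)/def2-SVP. Take the lighter-group carbon to carbonyl carbon path. Its saddle point shows 2.71 Å for C2-C7 and 1.95 Å for C4-C8 at the transition state of the lighter-group carbon to carbonyl carbon path. Turning to bond order, C4-C8 has covered 33% of the way to its product bond order, and C2-C7 has covered 8% of the way to its product bond order.

Now we put the question to the heavier-group carbon to carbonyl carbon path, where the pairs are C4-C7 and C2-C8. The optimised structure has 2.83 Å for C2-C8 and 1.97 Å for C4-C7 at the transition state of the heavier-group carbon to carbonyl carbon path. In bond order, C4-C7 has covered 33% of the way to its product bond order, and C2-C8 has covered 7% of the way to its product bond order.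

We have two transition states, then, and each needs a height. Unless something else is named, an energy here is an electronic energy at ωB97M-V/def2-TZVP on geometries from B3LYP-D3(BJ)/def2-SVP in the gas phase and a barrier is counted from the separated molecules. Setting the two paths side by side, the barrier in electronic energy above the separated molecules at ωB97M-V/def2-TZVP//B3LYP-D3(BJ)/def2-SVP in the gas phase on the heavier-group carbon to carbonyl carbon path, 4.4 kcal/mol, and that on the lighter-group carbon to carbonyl carbon path, 4.3 kcal/mol, are about the same. Put as a gap, the barrier in electronic energy above the separated molecules at ωB97M-V/def2-TZVP//B3LYP-D3(BJ)/def2-SVP in the gas phase of the lighter-group carbon to carbonyl carbon path and that of the heavier-group carbon to carbonyl carbon path lie 0.1 kcal/mol apart, which counts as about the same. Can we name one path on this evidence? In the calculation, the lighter-group carbon to carbonyl carbon path and the heavier-group carbon to carbonyl carbon path lie too close to name a winner.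

Let us go back to the structures and take the transition states one question at a time. Which new bond has come further in each? With C8 paired to the carbonyl carbon, at the transition state of the lighter-group carbon to carbonyl carbon path, C4-C8 is further along than C2-C7. With C7 paired to the carbonyl carbon, at the transition state of the heavier-group carbon to carbonyl carbon path, C4-C7 is further along than C2-C8. Where along its path does each saddle point stand? The transition state is early in both paths.

What of the products at the other end of each path? For these two rings, the reaction energy in electronic energy between the separate, relaxed molecules of the two sides at ωB97M-V/def2-TZVP//B3LYP-D3(BJ)/def2-SVP in the gas phase on the heavier-group carbon to carbonyl carbon path, -75.7 kcal/mol, and that on the lighter-group carbon to carbonyl carbon path, -76.7 kcal/mol, are about the same. Finally we look at the method that supplied the geometries, where the barrier in electronic energy above the separated molecules at B3LYP-D3(BJ)/def2-SVP in the gas phase on the heavier-group carbon to carbonyl carbon path, -0.5 kcal/mol, and that on the lighter-group carbon to carbonyl carbon path, -0.1 kcal/mol, are about the same.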